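How high is the barrier to turning the trifluoroacetyl group on this piperazine? Here is the drawing: `O=C(c1cc(Cc2n[nH]c(=O)c3c2NCCC3)ccc1F)N1C[CH2:3][N:6]([C:5]([C:1](F)(F)F)=[O:2])[CH2:4]C1`. The source of both energies and geometries is OrbMol v2, which is a neural network potential. One end of the molecule is a fused pair of rings, a pyridazinone sharing an edge with a saturated ring that holds an amine nitrogen. A methylene links that pair to a benzene ring bearing a fluorine, and beside the fluorine sits a carbonyl attached to one nitrogen of the piperazine. All of this rides along as baggage, and that first amide plays no part in the walk. Our concern is the other piperazine nitrogen, N6. It carries the carbonyl carbon C5, which holds O2 and the trifluoromethyl carbon C1, and its ring neighbours are the methylene carbons C3 and C4. The motion is a rotation about the bond from carbon to nitrogen of a tertiary amide. The axis is C5-N6, with O2 and C1 on one end and C3 and C4 on the other.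

The drawing leaves the path open, and I have a few questions for it. Which ring carbon faces O2 when the turn begins, and which when it ends? At the outset C3 stands on the side of O2, and at the finish C4 does. Are those two ends truly different shapes of the molecule? The drawing makes C3 and C4 equivalent: the two ends differ only in how the rest is folded. How far round do the torsions go? At the outset the torsion angle O2-C5-N6-C4 is about 180°, at the top 64°, at the finish about 0°. At the top the torsion angle O2-C5-N6-C3 comes to -64°; it is about 0° at the outset and about -175° at the finish. Where do the ring carbons sit when the group is halfway round? At the top C3 and C4 straddle the carbonyl plane and lean toward O2. Does N6 keep its shape on the way? The total of the bond angles around N6 moves from 360° through about 340° at the top to 360°. What does the axis itself read along the way? C5-N6 measures 1.41 Å at the top, against 1.35 Å at the outset and 1.35 Å at the finish. And the other bonds on C5? C5-O2 is 1.21 Å at the outset, 1.20 Å at the top and 1.21 Å at the finish, and C5-C1 stays at 1.55 Å throughout.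

That leaves the energies. Gas-phase electronic energy is meant, counted from the starting minimum. The turn asks of the molecule a climb of 17.4 kcal/mol to the saddle point. The path was followed from one initial conformer. End minus start comes to 0.1 kcal/mol, and the two count as level. Only one of the two paths over the top was calculated. One last word on where these figures come from. The potential approximates ωB97M-V/def2-TZVPD.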